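`C/[CH:8]=[C:1](C)\[CH:9]=[C:2](/N)O`

Bonds to track: C2-C8 forms. That is the only new bond, and no bond breaks outright. Around it the double bonds move: C2-C9 drops to a single bond, C1-C9 rises to a double bond, and C1-C8 drops to a single bond.

The starting material is `C/C=C(C)\C=C(/N)O`, with labels `C/[CH:8]=[C:1](C)\[CH:9]=[C:2](/N)O`. It is an open chain in which C8, C1, C9 and C2 stand in a row. C8 carries a methyl group and a hydrogen, C1 carries a methyl group, C9 carries a hydrogen, and C2 carries the amino and the hydroxyl group. Joining the two chain ends gives `C[C:1]1=[CH:9][C@@:2](N)(O)[C@H:8]1C`, a ring of four carbons. At the saddle point the reacting atoms form a ring of four atoms, the same four labels. In the product C2 and C8 are both stereocentres.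

Questions for myself. How high is the climb to that saddle point? Where does the product end lie against the reactant end? How much does the barrier move when only the level of the energy changes and the structures stay as they are?

Convention for these notes: the level is B3LYP-D3(BJ)/def2-SVP in the gas phase and the energies are given in electronic energy, unless something else is named; a barrier is counted from the minimum at the reactant end of the path.

At the geometry's own level the calculation gives a 46.4 kcal/mol barrier in electronic energy above the minimum at the reactant end of the path at B3LYP-D3(BJ)/def2-SVP in the gas phase. For the ring closure as a whole it gives a reaction energy of 14.2 kcal/mol in electronic energy between the minima at the two ends of the path at B3LYP-D3(BJ)/def2-SVP in the gas phase.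

Next, the same functional with the dispersion term left off. The calculation gives a 46.6 kcal/mol barrier in electronic energy above the minimum at the reactant end of the path at B3LYP/def2-SVP//B3LYP-D3(BJ)/def2-SVP in the gas phase. In this comparison, going from B3LYP-D3(BJ)/def2-SVP to B3LYP/def2-SVP//B3LYP-D3(BJ)/def2-SVP, in electronic energy in the gas phase, moves the barrier, counted from the minimum at the reactant end of the path, by 0.2 kcal/mol, which counts as about the same. The two ends of the path are separated by a reaction energy of 13.6 kcal/mol in electronic energy between the minima at the two ends of the path at B3LYP/def2-SVP//B3LYP-D3(BJ)/def2-SVP in the gas phase.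

Then the other functional, with the other basis set. Here the calculation gives a 49.9 kcal/mol barrier in electronic energy above the minimum at the reactant end of the path at M06-2X/def2-TZVP//B3LYP-D3(BJ)/def2-SVP in the gas phase. For the ring closure it gives a reaction energy of 12.4 kcal/mol in electronic energy between the minima at the two ends of the path at M06-2X/def2-TZVP//B3LYP-D3(BJ)/def2-SVP in the gas phase. As for the shift, going from B3LYP-D3(BJ)/def2-SVP to M06-2X/def2-TZVP//B3LYP-D3(BJ)/def2-SVP, in electronic energy in the gas phase, raises the barrier, counted from the minimum at the reactant end of the path, by 3.5 kcal/mol.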